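Six atoms form the ring in which the bonds change at the saddle point of this step: `F[C:2]([CH:4]=[CH2:1])=[CH2:9].Fc1ccc(C[CH:8]=[O:7])cc1>>Fc1ccc(C[C@H:8]2[CH2:1][CH:4]=[C:2](F)[CH2:9][O:7]2)cc1`. Read along the ring, they are C1, C4, C2, C9, O7 and C8. The step drawn here, read from left to right, is a hetero-Diels-Alder reaction of a diene with a heterodienophile.

In the diene, C2 carries fluorine and stands between C4 and the methylene end C9, and C1 is the other methylene end. In the aldehyde, C8 and O7 make up the carbonyl group, and C8 carries a methylene group bound to a fluorinated benzene ring. Two bonds form, C1-C8 and C9-O7. C8-O7 drops to a single bond, C1-C4 and C2-C9 each drop to a single bond, and C4-C2 rises to a double bond. The transition state is endo.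

The saddle point and the minima on both sides were optimised at B3LYP-D3(BJ)/def2-SVP, and every other level named here is a single point on those geometries. How high does the saddle point stand above the separated molecules, and how far does that number differ from level to level? What does the reaction energy come to at each of them?

For all that comes, energies are given in electronic energy at B3LYP-D3(BJ)/def2-SVP in the gas phase and a barrier is counted from the separated molecules, unless something else is named. The calculation gives a barrier that comes to 20.1 kcal/mol above the separated molecules, in electronic energy at B3LYP-D3(BJ)/def2-SVP in the gas phase. Replacing the basis set alone brings a barrier that comes to 25.4 kcal/mol above the separated molecules, in electronic energy at B3LYP-D3(BJ)/def2-TZVP//B3LYP-D3(BJ)/def2-SVP in the gas phase. Turning to another functional, the next single point yields a barrier that comes to 23.3 kcal/mol above the separated molecules, in electronic energy at M06-2X/6-31G(d)//B3LYP-D3(BJ)/def2-SVP in the gas phase. The remaining single point yields a barrier that comes to 23.8 kcal/mol above the separated molecules, in electronic energy at ωB97X-D/def2-SVP//B3LYP-D3(BJ)/def2-SVP in the gas phase.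

Now the two ends of the step. Between them the calculation has a -26.4 kcal/mol reaction energy between the separate, relaxed molecules of the two sides, in electronic energy at B3LYP-D3(BJ)/def2-SVP in the gas phase. Replacing the basis set alone brings a -19.7 kcal/mol reaction energy between the separate, relaxed molecules of the two sides, in electronic energy at B3LYP-D3(BJ)/def2-TZVP//B3LYP-D3(BJ)/def2-SVP in the gas phase. The next single point yields a -33.0 kcal/mol reaction energy between the separate, relaxed molecules of the two sides, in electronic energy at M06-2X/6-31G(d)//B3LYP-D3(BJ)/def2-SVP in the gas phase. The remaining single point yields a -32.3 kcal/mol reaction energy between the separate, relaxed molecules of the two sides, in electronic energy at ωB97X-D/def2-SVP//B3LYP-D3(BJ)/def2-SVP in the gas phase.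

How far, then, does each single point stand from the level of the optimisation, for this one saddle point? Taking the levels in the same order, with B3LYP-D3(BJ)/def2-SVP as the reference, B3LYP-D3(BJ)/def2-TZVP//B3LYP-D3(BJ)/def2-SVP gives a barrier, counted from the separated molecules, that is 5.3 kcal/mol higher, in electronic energy in the gas phase. For the next of them, with B3LYP-D3(BJ)/def2-SVP as the reference, M06-2X/6-31G(d)//B3LYP-D3(BJ)/def2-SVP gives a barrier, counted from the separated molecules, that is 3.2 kcal/mol higher, in electronic energy in the gas phase. And for the remaining one, with B3LYP-D3(BJ)/def2-SVP as the reference, ωB97X-D/def2-SVP//B3LYP-D3(BJ)/def2-SVP gives a barrier, counted from the separated molecules, that is 3.7 kcal/mol higher, in electronic energy in the gas phase. Outside that comparison, ωB97M-V/def2-TZVP, which benchmarks usually find more accurate, gives this step a barrier of 27.6 kcal/mol and a reaction energy of -27.1 kcal/mol on the same geometries.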